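Here is the reaction as drawn: `C1CC1[C:9]#[CH:4].C[S:3][OH:7]>>C[S@@:3](/[CH:4]=[CH:9]/C1CC1)=[O:7]`. Start with what sits at the reacting atoms. The alkyne is a terminal one: its end carbon C4 carries one hydrogen, and the inner carbon C9 carries a cyclopropyl group. The other molecule is a small sulfenic acid: the sulfur S3 carries a methyl group and the oxygen O7, and O7 carries the hydrogen H7. The hydrogen H7 moves from oxygen to carbon: O7-H7 breaks and C9-H7 forms. The sulfur goes onto the other alkyne carbon, where C4-S3 forms. Between the two alkyne carbons, C9-C4 drops to a double bond. What is new in the product is a vinyl group on sulfur: C4 now bears S3 and its own hydrogen, C9 bears the former H7 and the cyclopropyl group, and S3, now a stereogenic centre, holds O7 by a double bond.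

The numbers of 43 reactions of our own computing, each, as drawn, a syn addition of a sulfenic acid to an alkyne over five centres, giving the vinyl sulfoxide, stand together on a card (a summary in numbers, counted over reactions of one class) of this reaction's class; without exception they pair a terminal alkyne with methanesulfenic acid or another sulfenic acid; for each the path counted is the one that forms the new stereogenic double bond in the (E) form. What changes across the card's reactions: the group on the triple bond and the group on the sulfur of a sulfenic acid; apart from that they are drawn alike. All energies here are electronic, at ωB97M-V/def2-TZVP//B3LYP-D3(BJ)/def2-SVP in the gas phase, and a barrier is measured from the separated molecules. Eight of ten barriers of the card lie between 9.9 kcal/mol and 17.8 kcal/mol; the median is 14.5 kcal/mol. For a member left out, the estimate by the others' median lies 2.6 kcal/mol from its calculated barrier on the mean; it comes within two kcal/mol for 42% of the members. Made without this reaction, the estimate is 14.6 kcal/mol. Computed, this reaction's barrier comes to 14.5 kcal/mol. The range of eight in ten of the card's barriers has this one inside it. The estimate stands 0.1 kcal/mol too high, which is smaller than the 2.6 kcal/mol that the card errs by on the mean. At the saddle point, in eight of ten of the card's reactions C9-H7 measures between 1.41 Å and 1.57 Å; the card's estimate is 1.49 Å, the calculated length 1.47 Å; in eight of ten of the card's reactions C4-S3 measures between 2.28 Å and 2.38 Å; the card's estimate is 2.33 Å, the calculated length 2.33 Å; in eight of ten of the card's reactions O7-H7 measures between 1.09 Å and 1.19 Å; the card's estimate is 1.14 Å, the calculated length 1.15 Å.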